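The forecaster saw the structures, the bonds that change, the level, the medium and the question. It saw no number of the calculation. I write the step down: `[nH]1[c:1](c(c(n1)-c1ccccc1)N)[O-:7].c1c(ccc(c1)F)[CH2:6][Br:5]>>c1c(ccc([CH2:6][O:7][c:1]2[nH]nc(c2N)-c2ccccc2)c1)F.[Br-:5]`. The change drawn is a displacement of halide from an alkyl halide by an aryloxide. I read the drawing. The substrate has a five-membered ring with two adjacent nitrogens. That ring carries an amino group and a phenyl group. C1 bears O7, and O7 has the formal negative charge. In the fluorobenzyl bromide, C6 is a methylene carbon between the ring and Br5. O7-C6 forms. C6-Br5 breaks. Bromide stands among the products.

Now the forecaster's reasoning, and I add nothing to it. The forecaster pictured O7 attacking C6 from behind the carbon-bromine bond. It reasoned that the charge on oxygen should be spread into the ring. It thought the neighbouring amino group should keep the oxygen fairly reactive. It judged bromide an excellent leaving group. The forecaster expected the aryl ring to stabilize the arrangement at C6. It reasoned that a strong carbon-oxygen bond should make the step clearly exothermic. It expected a transition state between early and central. The forecaster expected the carbon-bromine bond to be stretched moderately and the forming carbon-oxygen bond to be long. It reasoned that the barrier would pay for lost contacts between the partners and for distorting C6. It thought that little entropy would be lost.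

I need the height now. The zero is the complex of both partners, in gas-phase free energy (low modes treated after Grimme, at 298 K and 1 atm), unless noted. The neural network potential OrbMol v2 gave both geometries and energies. The computation finds a barrier of 13.4 kcal/mol. The blind forecast of 9.0 kcal/mol for the barrier was 4.4 kcal/mol too low. The path started from one starting conformer.

Now the bonds. GFN2-xTB yielded both the charges and the Wiberg bond orders. I turn to the bond between oxygen and C6. The computation gives O7-C6 of length 1.45 Å at the end of the path. Against that stands O7-C6 measuring 2.10 Å in the transition structure. The forecast of 2.05 Å for O7-C6 came out 0.05 Å too short. Beside it I note an O7-C6 bond order of 0.27. On the ring side I note a C1-O7 bond order of 1.30. I check the two partners. The substrate has given up charge at the saddle point. The fluorobenzyl bromide has taken up charge at the transition state.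

That leaves the bond to bromine. I commit to its order: the calculation shows a C6-Br5 bond order of 0.46 at the saddle. Then I take the length. Here I read C6-Br5 measuring 1.98 Å at the reactant end. Set beside it is C6-Br5 measuring 2.46 Å in the transition structure. The forecast of 2.31 Å for C6-Br5 proved 0.15 Å too short. The potential was built to copy ωB97M-V in def2-TZVPD.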